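The question: for the step `Br/[CH:5]=[CH:8]/[CH:7]=[CH2:9].COC(=O)C[CH:6]=[O:1]>>COC(=O)C[C@@H:6]1[C@@H:5](Br)[CH:8]=[CH:7][CH2:9][O:1]1`, how high is the barrier at each level of theory, and what is the shift against the level at which the geometry was found?

The ring of atoms in which the bonds change holds six atoms at the saddle point: C5, C8, C7, C9, O1 and C6. C5 carries the bromine and stands at one end of the diene chain C5, C8, C7, C9, with C9 as the methylene end. C6 and O1 are the carbon and oxygen of the aldehyde, and a methylene group links C6 to the ester group. Two bonds form: C5-C6 and C9-O1. C8-C7 rises to a double bond. C5-C8 drops to a single bond, C7-C9 drops to a single bond and C6-O1 drops to a single bond. The step drawn here, read from left to right, is a hetero-Diels-Alder reaction of a diene with a heterodienophile.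

The saddle point and the minima on both sides were optimised at B3LYP-D3(BJ)/def2-SVP, and every other level here is a single point on those geometries. How high is the barrier at the level of the geometry, and what is the reaction energy?

Unless something else is named, barriers are counted from the separated molecules and given in electronic energy, in the gas phase, at B3LYP-D3(BJ)/def2-SVP. The calculation gives a barrier of 15.5 kcal/mol above the separated molecules, in electronic energy at B3LYP-D3(BJ)/def2-SVP in the gas phase. For the whole step it has a -30.9 kcal/mol reaction energy between the separate, relaxed molecules of the two sides, in electronic energy at B3LYP-D3(BJ)/def2-SVP in the gas phase.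

The first single point keeps the functional and takes another basis set. What barrier belongs to it? It comes out as a barrier of 15.1 kcal/mol above the separated molecules, in electronic energy at B3LYP-D3(BJ)/6-31G(d)//B3LYP-D3(BJ)/def2-SVP in the gas phase. The step has a -31.1 kcal/mol reaction energy between the separate, relaxed molecules of the two sides, in electronic energy at B3LYP-D3(BJ)/6-31G(d)//B3LYP-D3(BJ)/def2-SVP in the gas phase. And the shift? From B3LYP-D3(BJ)/def2-SVP to B3LYP-D3(BJ)/6-31G(d)//B3LYP-D3(BJ)/def2-SVP the barrier, counted from the separated molecules, moves by 0.4 kcal/mol: the two values count as about the same; both barriers are in electronic energy in the gas phase.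

The next single point stays in that basis set and carries another functional. Here the answer is a barrier of 25.2 kcal/mol above the separated molecules, in electronic energy at B3LYP/6-31G(d)//B3LYP-D3(BJ)/def2-SVP in the gas phase. The step has a -22.8 kcal/mol reaction energy between the separate, relaxed molecules of the two sides, in electronic energy at B3LYP/6-31G(d)//B3LYP-D3(BJ)/def2-SVP in the gas phase. From B3LYP-D3(BJ)/def2-SVP to B3LYP/6-31G(d)//B3LYP-D3(BJ)/def2-SVP the barrier, counted from the separated molecules, rises by 9.7 kcal/mol; both barriers are in electronic energy in the gas phase.

Now a third functional enters, first with the basis set of the geometry's own level. That single point yields a barrier of 20.0 kcal/mol above the separated molecules, in electronic energy at ωB97X-D/def2-SVP//B3LYP-D3(BJ)/def2-SVP in the gas phase. The step stands at a -35.0 kcal/mol reaction energy between the separate, relaxed molecules of the two sides, in electronic energy at ωB97X-D/def2-SVP//B3LYP-D3(BJ)/def2-SVP in the gas phase. From B3LYP-D3(BJ)/def2-SVP to ωB97X-D/def2-SVP//B3LYP-D3(BJ)/def2-SVP the barrier, counted from the separated molecules, rises by 4.5 kcal/mol; both barriers are in electronic energy in the gas phase.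

The same functional then takes a triple-zeta basis set. What is the barrier there? The answer is a barrier of 25.2 kcal/mol above the separated molecules, in electronic energy at ωB97X-D/def2-TZVP//B3LYP-D3(BJ)/def2-SVP in the gas phase. The step stands at a -28.0 kcal/mol reaction energy between the separate, relaxed molecules of the two sides, in electronic energy at ωB97X-D/def2-TZVP//B3LYP-D3(BJ)/def2-SVP in the gas phase. From B3LYP-D3(BJ)/def2-SVP to ωB97X-D/def2-TZVP//B3LYP-D3(BJ)/def2-SVP the barrier, counted from the separated molecules, rises by 9.7 kcal/mol; both barriers are in electronic energy in the gas phase.

One functional remains, in that triple-zeta basis set. Its single point yields a barrier of 22.7 kcal/mol above the separated molecules, in electronic energy at ωB97M-V/def2-TZVP//B3LYP-D3(BJ)/def2-SVP in the gas phase. For the step it has a -30.8 kcal/mol reaction energy between the separate, relaxed molecules of the two sides, in electronic energy at ωB97M-V/def2-TZVP//B3LYP-D3(BJ)/def2-SVP in the gas phase. From B3LYP-D3(BJ)/def2-SVP to ωB97M-V/def2-TZVP//B3LYP-D3(BJ)/def2-SVP the barrier, counted from the separated molecules, rises by 7.2 kcal/mol; both barriers are in electronic energy in the gas phase.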